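Two molecules meet in `Clc1ccc([N:5]=[N+:2]=[N-:7])cc1.OC[C:4]#[CH:6]>>OC[c:4]1[n:7][n:2][n:5](-c2ccc(Cl)cc2)[cH:6]1`. The azide `Clc1ccc([N:5]=[N+:2]=[N-:7])cc1` is a chain of three nitrogens. N5 carries the chlorophenyl ring, with the chlorine para to the point of attachment. N2 stands in the middle with a formal positive charge as drawn, and N7 stands at the open end with a formal negative charge and no substituent. The alkyne `OC[C:4]#[CH:6]` has its triple bond between C4 and C6. C4 carries the hydroxymethyl group, and C6 carries a hydrogen. So each partner has two reacting ends that differ: one with a group on it and one without.

In how many ways can these ends meet? Each nitrogen end must bond to a carbon end, and a ring of five atoms closes, made of N5, N2, N7, C4 and C6. That can happen in two ways, and in each of them two bonds form. On the substituted carbon at terminal nitrogen path, N5-C6 and N7-C4 form, giving `OC[c:4]1[cH:6][n:5](-c2ccc(Cl)cc2)[n:2][n:7]1`. There the carbon with the hydroxymethyl group ends up bonded to N7, and the aryl-bearing N5 is bonded to the carbon with the hydrogen. On the substituted carbon at substituted nitrogen path, N5-C4 and N7-C6 form, giving `OC[c:4]1[cH:6][n:7][n:2][n:5]1-c1ccc(Cl)cc1`. Here C4 with its hydroxymethyl group is bonded directly to N5 with its ring.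

Which of the two barriers should be the lower one? The forecaster mistakenly reasoned that the chlorophenyl group would concentrate accepting character on N5, though in an azide the substituted nitrogen is the nucleophilic end and the terminal nitrogen the electrophilic one. By the same mistake, it reasoned that N7 would supply the donating lone-pair character. The forecaster thought that C6 would be the better donor of the alkyne, with C4 the better acceptor. The forecaster argued that pairing C6 with N5 and C4 with N7 would match these roles. That pairing should also keep the aryl ring and the hydroxymethyl group apart. The other pairing would bring the hydroxymethyl group past the ortho hydrogens of the aryl ring, at some cost in distortion. The forecaster judged that the bias from so small a group would be weak. The forecaster expected that the substituted carbon at terminal nitrogen path would have the lower barrier, and that the gap between the two would be small.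

Unless something else is named, an energy here is an electronic energy at ωB97M-V/def2-TZVP on geometries from B3LYP-D3(BJ)/def2-SVP in the gas phase and a barrier is counted from the separated molecules. As for the two barriers, the blind forecast that the substituted carbon at terminal nitrogen path would have the lower barrier does not hold: the barrier in electronic energy above the separated molecules at ωB97M-V/def2-TZVP//B3LYP-D3(BJ)/def2-SVP in the gas phase on the substituted carbon at substituted nitrogen path, 17.6 kcal/mol, is lower than that on the substituted carbon at terminal nitrogen path, 18.7 kcal/mol. The blind forecast of 1.2 kcal/mol for the gap by which the substituted carbon at terminal nitrogen path would lie below the other, both barriers taken in electronic energy above the separated molecules at ωB97M-V/def2-TZVP//B3LYP-D3(BJ)/def2-SVP in the gas phase, came out 2.3 kcal/mol too large.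

Where does that leave the fork? The substituted carbon at substituted nitrogen path is favoured over the substituted carbon at terminal nitrogen path, of the paths computed. In numbers, the barrier in electronic energy above the separated molecules at ωB97M-V/def2-TZVP//B3LYP-D3(BJ)/def2-SVP in the gas phase of the substituted carbon at substituted nitrogen path lies 1.1 kcal/mol below that of the substituted carbon at terminal nitrogen path.

Reading the transition states needs one convention. Charges are IAO charges and bond orders are Wiberg bond orders in the IAO basis, at B3LYP-D3(BJ)/def2-SVP. How far have the bonds come at these saddle points? The transition state is early in both paths.

Take the substituted carbon at terminal nitrogen path. N5-C6 at the transition state of the substituted carbon at terminal nitrogen path, 2.21 Å, is longer than N7-C4, 2.16 Å, and at the transition state of the substituted carbon at terminal nitrogen path, N7-C4 and N5-C6 are about equally far along. On the other side of the fork, N7-C6 at the transition state of the substituted carbon at substituted nitrogen path, 2.10 Å, is shorter than N5-C4, 2.25 Å.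

The charges on the azide ends can be set side by side. The charge on N5 at the transition state of the substituted carbon at terminal nitrogen path, -0.17 e, and that at the transition state of the substituted carbon at substituted nitrogen path, -0.18 e, are about the same. At the open end of the chain, the charge on N7 at the transition state of the substituted carbon at substituted nitrogen path, -0.14 e, is more positive than that at the transition state of the substituted carbon at terminal nitrogen path, -0.17 e. The alkyne carbons carry -0.18 e on C6 at the transition state of the substituted carbon at terminal nitrogen path and -0.05 e on C4. In the other orientation they carry -0.03 e on C4 at the transition state of the substituted carbon at substituted nitrogen path and -0.21 e on C6.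

What of the two products? The reaction energy in electronic energy between the separate, relaxed molecules of the two sides at ωB97M-V/def2-TZVP//B3LYP-D3(BJ)/def2-SVP in the gas phase on the substituted carbon at terminal nitrogen path, -73.4 kcal/mol, and that on the substituted carbon at substituted nitrogen path, -73.6 kcal/mol, are about the same.

One further reading of the barriers comes from the level of the geometries, where the barrier in electronic energy above the separated molecules at B3LYP-D3(BJ)/def2-SVP in the gas phase on the substituted carbon at terminal nitrogen path, 11.9 kcal/mol, is higher than that on the substituted carbon at substituted nitrogen path, 10.0 kcal/mol.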